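Start with the reacting atoms as drawn: `C[C:4]1=[N+:8]([O-:5])CCC1.COC(=O)OC[C:2]#[CH:1]>>COC(=O)OC[C:2]1=[CH:1][C@:4]2(C)CCC[N:8]2[O:5]1`. C4 carries a methyl group and belongs to a five-membered ring that also holds N8; the other three ring atoms are methylene carbons. N8 has the formal positive charge and carries O5, which has the formal negative charge. On the other partner, C1 is the terminal alkyne carbon with its hydrogen, and C2 carries a methylene group that leads through oxygen to a methyl carbonate.

As drawn, from left to right, this step is a 1,3-dipolar cycloaddition of a nitrone to an alkyne.

Two bonds form, C4-C1 and O5-C2. C4-N8 drops to a single bond, and C1-C2 goes from triple to double as drawn.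

The saddle point and the minima on both sides were optimised at B3LYP-D3(BJ)/def2-SVP, and every other level here is a single point on those structures. At the saddle point the reacting atoms form a ring of five atoms. How high is the barrier at the geometry's own level? What does each other level give, and how far does each value sit from the reference?

Energies are given in electronic energy at B3LYP-D3(BJ)/def2-SVP in the gas phase and a barrier is counted from the separated molecules, unless something else is named. For the geometry's own level, the calculation gives a barrier that comes to 5.9 kcal/mol above the separated molecules, in electronic energy at B3LYP-D3(BJ)/def2-SVP in the gas phase. Swapping the basis set alone brings a barrier that comes to 5.4 kcal/mol above the separated molecules, in electronic energy at B3LYP-D3(BJ)/6-31G(d)//B3LYP-D3(BJ)/def2-SVP in the gas phase. A change of functional on the original basis set brings a barrier that comes to 8.4 kcal/mol above the separated molecules, in electronic energy at ωB97X-D/def2-SVP//B3LYP-D3(BJ)/def2-SVP in the gas phase. That new functional on another basis set comes out at a barrier that comes to 11.5 kcal/mol above the separated molecules, in electronic energy at ωB97X-D/6-311+G(d,p)//B3LYP-D3(BJ)/def2-SVP in the gas phase. The remaining level stands at a barrier that comes to 10.5 kcal/mol above the separated molecules, in electronic energy at ωB97M-V/def2-TZVP//B3LYP-D3(BJ)/def2-SVP in the gas phase.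

Now the reaction energies, in the same order of levels. The geometry's own level has a reaction energy that comes to -49.5 kcal/mol between the separate, relaxed molecules of the two sides, in electronic energy at B3LYP-D3(BJ)/def2-SVP in the gas phase. The swapped basis set brings a reaction energy that comes to -50.9 kcal/mol between the separate, relaxed molecules of the two sides, in electronic energy at B3LYP-D3(BJ)/6-31G(d)//B3LYP-D3(BJ)/def2-SVP in the gas phase. The change of functional brings a reaction energy that comes to -54.4 kcal/mol between the separate, relaxed molecules of the two sides, in electronic energy at ωB97X-D/def2-SVP//B3LYP-D3(BJ)/def2-SVP in the gas phase. On its other basis set, that functional comes to a reaction energy that comes to -47.7 kcal/mol between the separate, relaxed molecules of the two sides, in electronic energy at ωB97X-D/6-311+G(d,p)//B3LYP-D3(BJ)/def2-SVP in the gas phase. The remaining level closes the series with a reaction energy that comes to -50.5 kcal/mol between the separate, relaxed molecules of the two sides, in electronic energy at ωB97M-V/def2-TZVP//B3LYP-D3(BJ)/def2-SVP in the gas phase.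

Now each barrier against the reference, level by level. For the swapped basis set, with B3LYP-D3(BJ)/def2-SVP as the reference, B3LYP-D3(BJ)/6-31G(d)//B3LYP-D3(BJ)/def2-SVP moves the barrier, counted from the separated molecules, by no more than 0.5 kcal/mol, in electronic energy in the gas phase: the two values count as about the same. For the change of functional, with B3LYP-D3(BJ)/def2-SVP as the reference, ωB97X-D/def2-SVP//B3LYP-D3(BJ)/def2-SVP gives a barrier, counted from the separated molecules, that is 2.5 kcal/mol higher, in electronic energy in the gas phase. For that functional on its other basis set, with B3LYP-D3(BJ)/def2-SVP as the reference, ωB97X-D/6-311+G(d,p)//B3LYP-D3(BJ)/def2-SVP gives a barrier, counted from the separated molecules, that is 5.6 kcal/mol higher, in electronic energy in the gas phase. For the remaining level, with B3LYP-D3(BJ)/def2-SVP as the reference, ωB97M-V/def2-TZVP//B3LYP-D3(BJ)/def2-SVP gives a barrier, counted from the separated molecules, that is 4.6 kcal/mol higher, in electronic energy in the gas phase.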